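`C[Si](C)(C)/[CH:3]=[CH:6]\[CH2:7][O:5][C:1](C(F)(F)F)=[NH:2]`

C3 carries the trimethylsilyl group and is double-bonded to C6. C6 is joined to C7, a methylene end that carries O5. O5 is joined to C1, and C1 bears the trifluoromethyl group and a double bond to N2, which carries one hydrogen. The step as drawn is `C[Si](C)(C)/[CH:3]=[CH:6]\[CH2:7][O:5][C:1](C(F)(F)F)=[NH:2]>>C[Si](C)(C)[C@@H:3]([CH:6]=[CH2:7])[NH:2][C:1](C(F)(F)F)=[O:5]`. The step drawn here, read from left to right, is a [3,3]-sigmatropic rearrangement of an allylic imidate to an amide (the Overman type).

Reading the two sides against each other, N2-C3 forms and O5-C7 breaks. C1-O5 rises to a double bond and N2-C1 drops to a single bond. C7-C6 rises to a double bond and C6-C3 drops to a single bond. In the calculation the reacting atoms form a ring of six atoms at the transition state, in a chair.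

The forecaster reasoned that the trifluoromethyl group would leave N2 less nucleophilic and O5 a better leaving group. It reasoned that O5-C7 should therefore break ahead of N2-C3 forming. The forecaster expected one concerted passage through a single transition state. The forecaster argued that trading an imidate for an amide should release a lot of energy, so the transition state should not lie late. It concluded that the transition state would be central. The forecaster thought the good leaving group should lower the barrier a little.

Now to the path. Here the level is B3LYP-D3(BJ)/def2-SVP in the gas phase, energies are told in electronic energy and a barrier is measured from the minimum at the reactant end of the path, save where something else is named. By bond order is meant the Wiberg bond order in the IAO basis. The pair to watch is N2-C3 and O5-C7: at 2% of the stretch of the path in which the bonds change, the electronic energy at B3LYP-D3(BJ)/def2-SVP in the gas phase is 11.1 kcal/mol above the minimum at the reactant end of the path, with N2-C3 at 2.55 Å (bond order 0.04), O5-C7 at 1.53 Å (0.82).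

Where does the transition state lie? 39% of the stretch of the path in which the bonds change lies before the transition state. The blind forecast that the transition state would be central holds: early or late is judged here by the bond orders: on average the two forming and breaking bonds have come 43% of their way at the transition state (early under 40%, late over 60%), which makes it central; the place on the way, in per cent of the stretch, is a second measure.

How high is the climb? The calculation gives a barrier of 28.7 kcal/mol above the minimum at the reactant end of the path, in electronic energy at ωB97M-V/def2-TZVP//B3LYP-D3(BJ)/def2-SVP in the gas phase. On the path itself the figure is a barrier of 23.6 kcal/mol above the minimum at the reactant end of the path, in electronic energy at B3LYP-D3(BJ)/def2-SVP in the gas phase. The blind forecast of 26.0 kcal/mol for the barrier in electronic energy above the minimum at the reactant end of the path at B3LYP-D3(BJ)/def2-SVP in the gas phase was 2.4 kcal/mol too high.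

Do N2-C3 and O5-C7 change together or one after the other? The blind forecast that O5-C7 would change before N2-C3 along the path holds: along the path O5-C7 changes before N2-C3. O5-C7 reaches half of its change at 34% of the stretch of the path in which the bonds change, and N2-C3 reaches half of its change at 56% of that stretch. At the transition state, O5-C7 is further along than N2-C3.

How many stages does the path have? The blind forecast that the path would run in one stage holds: along the path the bonds change in one stage.

Now N2-C3 and O5-C7 once more: at 77% of the stretch of the path in which the bonds change, the electronic energy at B3LYP-D3(BJ)/def2-SVP in the gas phase is 9.8 kcal/mol above the minimum at the reactant end of the path, with N2-C3 at 1.81 Å (bond order 0.74), O5-C7 at 2.30 Å (0.08). The path goes on beyond the point at 77% of that stretch: the energy there is still 37.7 kcal/mol above the minimum at the product end of the path. Overall the step shows a reaction energy that comes to -27.9 kcal/mol between the minima at the two ends of the path, in electronic energy at B3LYP-D3(BJ)/def2-SVP in the gas phase.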